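Start at the reactant end of the path, with the molecule as drawn. The reactant is a six-membered ring, `O=C1CC=C(c2ccccc2Cl)CO1`, built from five carbon atoms and one oxygen atom. With its labels it reads `O=[C:4]1[CH2:8][CH:7]=[C:6](c2ccccc2Cl)[CH2:5][O:3]1`. C4 carries a carbonyl oxygen outside the ring and is bonded to the ring oxygen O3 and to the methylene carbon C8. C8 is bonded to C7, and C7 is doubly bonded to C6. C6 bears a phenyl ring with a chlorine atom next to the point of attachment, and it is also bonded to the second methylene carbon, C5. C5 is bonded to O3.

What has to be known about the other end? The products are carbon dioxide, `O=[C:4]=[O:3]`, and a diene, `[CH2:8]=[CH:7][C:6](=[CH2:5])c1ccccc1Cl`. Carbon dioxide holds C4 and O3, and the diene holds C5, C6, C7 and C8. Setting the drawings side by side, C8-C4 breaks and C5-O3 breaks. O3-C4 rises to a double bond. C8-C7 rises to a double bond. C6-C5 rises to a double bond. C7-C6 drops to a single bond.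

A drawing names the bonds that differ between the two ends, and there its authority stops. Three questions remain open. How high is the barrier? Where on the path does the transition state lie? Do the two breaking bonds change together or one after the other?

A number needs its terms fixed, so those come next. Unless something else is named, an energy here is an electronic energy at B3LYP-D3(BJ)/def2-SVP in the gas phase, and a barrier is counted from the minimum at the reactant end of the path. The bond orders are of Wiberg's kind, in the IAO basis.

Now to the path, and to the two ring bonds that have to go, C8-C4 and C5-O3. 2% into the stretch of the path in which the bonds change, the electronic energy at B3LYP-D3(BJ)/def2-SVP in the gas phase stands at 11.1 kcal/mol above the minimum at the reactant end of the path; C8-C4 is 1.53 Å long (bond order 0.94), C5-O3 is 1.59 Å long (0.86).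

The next thing to pin down is the top of the path. The calculation finds a barrier of 39.8 kcal/mol in electronic energy above the minimum at the reactant end of the path at B3LYP-D3(BJ)/def2-SVP in the gas phase. Beside it stands a barrier of 45.0 kcal/mol in electronic energy above the minimum at the reactant end of the path at ωB97M-V/def2-TZVP//B3LYP-D3(BJ)/def2-SVP in the gas phase.

Where exactly on the path is that summit? The transition state lies at 51% of the stretch of the path in which the bonds change. A position alone settles little for a sceptic, who also asks how the bond changes stand there. Judged by how far the bond changes have come, the transition state is central. And how many stages does the path have? Along the path the bonds change in one stage.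

That leaves the sequence, and for this each breaking bond needs its own midpoint. Take the carbon-oxygen bond: C5-O3 is half changed at 40% of the stretch of the path in which the bonds change. Then the carbon-carbon bond: C8-C4 is half changed at 58% of that stretch. Along the path C5-O3 changes before C8-C4. What is the state of the two bonds at the summit itself? At the transition state, C8-C4 is less advanced than C5-O3.

One look remains, close to the far end of the stretch, at the same two bonds. 95% into the stretch of the path in which the bonds change, the electronic energy at B3LYP-D3(BJ)/def2-SVP in the gas phase stands at 18.5 kcal/mol above the minimum at the reactant end of the path; C8-C4 is 2.33 Å long (bond order 0.10), C5-O3 is 2.44 Å long (0.03).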